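Start at the reactant end of the path, where every atom stands as on the left side of this reaction: `Fc1c(F)c(F)c([N+:1]([CH-:2][CH:7]=[CH2:3])=[CH2:8])c(F)c1F>>Fc1c(F)c(F)c([N:1]2[CH:2]=[CH:7][CH2:3][CH2:8]2)c(F)c1F`. The step drawn here, read from left to right, is a 1,5-electrocyclisation of a C-vinyl azomethine ylide.

What does the reactant hold? Read along its chain, `[CH2:3]=[CH:7][CH-:2][N+:1](=[CH2:8])c1c(F)c(F)c(F)c(F)c1F` runs C8, N1, C2, C7, C3: five atoms in a row. C8 is a methylene end joined by a double bond to N1, and N1 carries the formal positive charge. C2 is a carbon with one hydrogen and the formal negative charge, bonded to both N1 and C7. C7 and C3 make up the vinyl group, with C3 as its methylene end.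

What sits on the reacting atoms? N1 bears a third substituent, a phenyl ring with fluorine on all five of its free carbons, two of these fluorines standing on the ring positions next to the carbon joined to N1. C8 and C3 each carry two hydrogens, C2 and C7 one hydrogen each. The carbon atoms of the chain bear nothing beyond these hydrogens, so the fluorinated ring on nitrogen is the one group at the reacting atoms.

Which bond is new? The two ends of the chain meet: C8-C3 forms, the one new bond of the step, and a ring closes. As drawn, no bond breaks.

Which bonds change their order? The double bond N1-C8 drops to a single bond, C7-C3 drops to a single bond as well, and C2-C7 rises to a double bond. In the same step the formal charges on N1 and C2 vanish.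

What comes out? The product `Fc1c(F)c(F)c([N:1]2[CH:2]=[CH:7][CH2:3][CH2:8]2)c(F)c1F` is neutral. Its five-membered ring runs N1, C2, C7, C3, C8 and back to N1. The ring's double bond lies between C2 and C7, and C3 and C8 are methylene groups, each with its two hydrogens. The fluorinated phenyl ring remains on N1, its fluorines all in place.

At B3LYP-D3(BJ)/def2-SVP in the gas phase: electronic energies, counted from the minimum at the reactant end of the path; a bond's progress is the share made of its change in Wiberg bond order between the path's two ends. 8.8 kcal/mol is the barrier, -45.3 kcal/mol the reaction energy. At the saddle point C8-C3 measures 2.52 Å (bond order 0.43).

The 95 steps of its class, computed alike, have a median of 31% for how far the forming bond has come at the saddle point, and eight of ten lie between 30% and 33%; here it is 30%: this step lies at the lower edge of that span, within a point of its end. Cut in two at their median reaction energy, -40.9 kcal/mol, these steps stand so: the more downhill half has its saddle points at a median of 31%, the other half at 32%: within a point of each other: in this class the two halves do not part; this step is of the more downhill half. Its class beside two others computed alike, in the order of their median reaction energies; each gives that median and the median of how far the bonds have come at the saddle points: this step's class, 95 steps: -40.9 kcal/mol, 31%; an uncatalysed four-centre hydrosilylation of an imine, 44 steps: -28.9 kcal/mol, 46%; a 1,3-dipolar cycloaddition of nitrous oxide to an alkene, 76 steps: +0.9 kcal/mol, 42%. Eight of ten or more of the steps of this step's class keep within 2 points of its median; allow for as much on a next step of the class. At the more reliable ωB97M-V/def2-TZVP the median reaction energy for the 1,3-dipolar cycloaddition of nitrous oxide to an alkene would be about -5 kcal/mol in place of +0.9 kcal/mol, so over half of the steps counted for it are downhill, not uphill.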